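We start with what the board already shows, two molecules, `C/[CH:4]=[N+:6](/C)[O-:2]` and `FC[C:8]#[CH:5]`. In the first, C4 carries a methyl group and one hydrogen and is double-bonded to N6. N6 carries a second methyl group and O2, with a formal positive charge on N6 and a formal negative charge on O2. In the second, C5 is the terminal carbon of the triple bond and holds its hydrogen, while C8 holds the fluoromethyl group.

Now we look at how these two can meet. The unit C4, N6, O2 has two ends, the triple bond has two ends, and there are two ways to pair them. On the path named substituted carbon at oxygen, C4-C5 forms and O2-C8 forms, giving `C[C@H:4]1[CH:5]=[C:8](CF)[O:2][N:6]1C`. On the path named substituted carbon at carbon, C4-C8 forms and O2-C5 forms, giving `C[C@@H:4]1[C:8](CF)=[CH:5][O:2][N:6]1C`. The new bonds differ and the atoms in the ring do not: either way the drawn product holds a ring of five atoms, C4, N6, O2, C5 and C8. Either way C4-N6 drops to a single bond, and C5-C8 ends up drawn as a double bond.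

Which pairing should we bet on from the drawing? The forecaster reasoned that C4 would accept density from the triple bond. It reasoned that the terminal carbon C5 would carry the larger share of the donor orbital. The forecaster judged that C4 should pair with C5 and O2 with C8. The forecaster argued that joining C4 to C8 would squeeze the methyl group and the fluoromethyl group together. The forecaster expected that the substituted carbon at oxygen path would have the lower barrier.

Now the energies. Unless something else is named, an energy here is an electronic energy at ωB97M-V/def2-TZVP on geometries from B3LYP-D3(BJ)/def2-SVP in the gas phase and a barrier is counted from the separated molecules. The blind forecast that the substituted carbon at oxygen path would have the lower barrier does not hold: the barrier in electronic energy above the separated molecules at ωB97M-V/def2-TZVP//B3LYP-D3(BJ)/def2-SVP in the gas phase on the substituted carbon at oxygen path, 11.1 kcal/mol, and that on the substituted carbon at carbon path, 11.2 kcal/mol, are about the same.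

We write the gap on the board by itself: the barrier in electronic energy above the separated molecules at ωB97M-V/def2-TZVP//B3LYP-D3(BJ)/def2-SVP in the gas phase of the substituted carbon at carbon path and that of the substituted carbon at oxygen path lie 0.1 kcal/mol apart, which counts as about the same. As for the choice between the two forks, the substituted carbon at oxygen path and the substituted carbon at carbon path lie too close to name a winner.

Let us turn to the transition states themselves, and for these we need one convention. The bond orders are of Wiberg's kind, in the IAO basis and the charges are IAO charges, at B3LYP-D3(BJ)/def2-SVP. The transition state is early in both paths, and the two paths are about the same in the mean share of their change in bond order that the two forming bonds have made and the charge on C4, all at the transition state.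

What, then, differs between the two structures? We take the balance between the two forming bonds. The synchronicity at the transition state of the substituted carbon at carbon path, 0.96, is larger than that at the transition state of the substituted carbon at oxygen path, 0.84. On the second fork we can say a little about the pair itself. O2-C5 and C4-C8 are about equally far along at the transition state of the substituted carbon at carbon path.

Next come the charges, beginning at the oxygen. The charge on O2 at the transition state of the substituted carbon at oxygen path, -0.45 e, is more negative than that at the transition state of the substituted carbon at carbon path, -0.42 e. We stay with that first fork and read the two carbons of the former triple bond, where the calculation has C5 with a charge of -0.27 e at the transition state of the substituted carbon at oxygen path and C8 with a charge of 0.00 e. On the other fork, those two carbons appear as C8 with a charge of -0.14 e at the transition state of the substituted carbon at carbon path and C5 with a charge of -0.15 e.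

We walk to the far side of the path and compare the two ring products. In the calculation, the reaction energy in electronic energy between the separate, relaxed molecules of the two sides at ωB97M-V/def2-TZVP//B3LYP-D3(BJ)/def2-SVP in the gas phase on the substituted carbon at oxygen path, -51.0 kcal/mol, and that on the substituted carbon at carbon path, -50.8 kcal/mol, are about the same.

Last on the board, we add the barriers from the level that supplied the geometries: in the calculation, the barrier in electronic energy above the separated molecules at B3LYP-D3(BJ)/def2-SVP in the gas phase on the substituted carbon at oxygen path, 5.8 kcal/mol, and that on the substituted carbon at carbon path, 5.6 kcal/mol, are about the same.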